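Question: for the cycloaddition `C[C:3]([CH:9]=[CH2:4])=[CH2:5].O=C1OCC[C:7]1=[CH2:2]>>C[C:3]1=[CH:9][CH2:4][C@@:7]2(CCOC2=O)[CH2:2][CH2:5]1`, how does the computed barrier depend on the level at which the energy is evaluated?

Start with the drawn structures. In the diene `C[C:3]([CH:9]=[CH2:4])=[CH2:5]`, C3 bears a methyl group and is joined to C9 and C5; C4 and C5 are the two methylene ends. In `O=C1OCC[C:7]1=[CH2:2]`, C2 is a methylene end, and C7 is a member of the five-membered lactone ring, bonded directly to the carbonyl carbon on one side and to a ring methylene on the other. The two new bonds are C4-C7 and C5-C2. C4-C9, C3-C5 and C7-C2 each drop to a single bond, while C9-C3 rises to a double bond. C7 ends up with four carbon neighbours and belongs to both rings of the product `CC1=CC[C@@]2(CCOC2=O)CC1`, so the product is a spiro compound. At the saddle point the reacting atoms form a ring of six atoms, and the approach is endo.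

The saddle point and the minima on both sides were optimised at B3LYP-D3(BJ)/def2-SVP in the gas phase. The two other levels enter as single points on those structures. Two things are open. Which way does the barrier shift at each of the other levels, and by how much? And how high is the barrier at each level?

An energy needs its convention: what follows is electronic energy at B3LYP-D3(BJ)/def2-SVP in the gas phase wherever nothing else is named, with each barrier counted from the separated molecules.

The shifts come before the barriers themselves. For the first of the other levels, going from B3LYP-D3(BJ)/def2-SVP to B3LYP/6-31G(d)//B3LYP-D3(BJ)/def2-SVP, in electronic energy in the gas phase, raises the barrier, counted from the separated molecules, by 10.3 kcal/mol. For the second, going from B3LYP-D3(BJ)/def2-SVP to ωB97M-V/def2-TZVP//B3LYP-D3(BJ)/def2-SVP, in electronic energy in the gas phase, raises the barrier, counted from the separated molecules, by 7.5 kcal/mol.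

Now the barriers, in the same order of levels. The geometry's own level yields a barrier of 10.4 kcal/mol in electronic energy above the separated molecules at B3LYP-D3(BJ)/def2-SVP in the gas phase. The first single point gives a barrier of 20.7 kcal/mol in electronic energy above the separated molecules at B3LYP/6-31G(d)//B3LYP-D3(BJ)/def2-SVP in the gas phase. The second single point comes out as a barrier of 17.9 kcal/mol in electronic energy above the separated molecules at ωB97M-V/def2-TZVP//B3LYP-D3(BJ)/def2-SVP in the gas phase.

What remains is the reaction energy. For the geometry's own level the calculation finds a -47.2 kcal/mol reaction energy in electronic energy between the separate, relaxed molecules of the two sides at B3LYP-D3(BJ)/def2-SVP in the gas phase. Next stands a -38.1 kcal/mol reaction energy in electronic energy between the separate, relaxed molecules of the two sides at B3LYP/6-31G(d)//B3LYP-D3(BJ)/def2-SVP in the gas phase. The remaining value is a -48.2 kcal/mol reaction energy in electronic energy between the separate, relaxed molecules of the two sides at ωB97M-V/def2-TZVP//B3LYP-D3(BJ)/def2-SVP in the gas phase.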